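`CC(C)(C)[C@H:2]1[C:7](=O)[CH:4]=[C:3]1C(F)(F)F`

I look at the ring first. C2 carries a tert-butyl group and one hydrogen, C3 carries a trifluoromethyl group, C4 carries one hydrogen, and C7 is the carbonyl carbon. I write the step out: `CC(C)(C)[C@H:2]1[C:7](=O)[CH:4]=[C:3]1C(F)(F)F>>CC(C)(C)/[CH:2]=[C:3](/C(F)(F)F)[CH:4]=[C:7]=O`. As drawn, from left to right, this step is an electrocyclic ring opening of a cyclobutenone to a vinylketene. Now I read the changes off the drawing. C7-C2 breaks. C7-C4 rises to a double bond. C3-C2 rises to a double bond. C4-C3 drops to a single bond.

The saddle point and the minima on both sides were optimised at B3LYP-D3(BJ)/def2-SVP, in gas phase. Every other level here is a single point on those structures. I have two questions. How high is the barrier at each level? Where do the two sides lie against each other at each level?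

Unless something else is named, an energy here is an electronic energy at B3LYP-D3(BJ)/def2-SVP in the gas phase, and a barrier is counted from the reactant at its lowest located minimum. I start at the geometry's own level. The calculation gives a barrier in electronic energy above the reactant at its lowest located minimum at B3LYP-D3(BJ)/def2-SVP in the gas phase that comes to 30.4 kcal/mol. For the two sides I note a reaction energy of -1.9 kcal/mol in electronic energy between the separate, relaxed molecules of the two sides at B3LYP-D3(BJ)/def2-SVP in the gas phase.

I stay with one functional and take another basis set. Now I get a barrier in electronic energy above the reactant at its lowest located minimum at B3LYP-D3(BJ)/6-31G(d)//B3LYP-D3(BJ)/def2-SVP in the gas phase that comes to 30.8 kcal/mol. Beside it I set a reaction energy of -0.7 kcal/mol in electronic energy between the separate, relaxed molecules of the two sides at B3LYP-D3(BJ)/6-31G(d)//B3LYP-D3(BJ)/def2-SVP in the gas phase. I write down the shift. In electronic energy in the gas phase, the change from B3LYP-D3(BJ)/def2-SVP to B3LYP-D3(BJ)/6-31G(d)//B3LYP-D3(BJ)/def2-SVP moves the barrier, counted from the reactant at its lowest located minimum, by 0.5 kcal/mol, which counts as about the same.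

I keep that basis set and change the functional. The step now carries a barrier in electronic energy above the reactant at its lowest located minimum at M06-2X/6-31G(d)//B3LYP-D3(BJ)/def2-SVP in the gas phase that comes to 34.5 kcal/mol. Its two sides come with a reaction energy of 0.8 kcal/mol in electronic energy between the separate, relaxed molecules of the two sides at M06-2X/6-31G(d)//B3LYP-D3(BJ)/def2-SVP in the gas phase. In electronic energy in the gas phase, the change from B3LYP-D3(BJ)/def2-SVP to M06-2X/6-31G(d)//B3LYP-D3(BJ)/def2-SVP raises the barrier, counted from the reactant at its lowest located minimum, by 4.1 kcal/mol.

Next I hold that functional and change the basis set. This gives me a barrier in electronic energy above the reactant at its lowest located minimum at M06-2X/def2-TZVP//B3LYP-D3(BJ)/def2-SVP in the gas phase that comes to 32.3 kcal/mol. I pair it with a reaction energy of -3.1 kcal/mol in electronic energy between the separate, relaxed molecules of the two sides at M06-2X/def2-TZVP//B3LYP-D3(BJ)/def2-SVP in the gas phase. In electronic energy in the gas phase, the change from B3LYP-D3(BJ)/def2-SVP to M06-2X/def2-TZVP//B3LYP-D3(BJ)/def2-SVP raises the barrier, counted from the reactant at its lowest located minimum, by 2.0 kcal/mol.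

I keep this basis set and move to a third functional. Here I find a barrier in electronic energy above the reactant at its lowest located minimum at PBE0-D3(BJ)/def2-TZVP//B3LYP-D3(BJ)/def2-SVP in the gas phase that comes to 31.2 kcal/mol. The two sides stand at a reaction energy of -0.4 kcal/mol in electronic energy between the separate, relaxed molecules of the two sides at PBE0-D3(BJ)/def2-TZVP//B3LYP-D3(BJ)/def2-SVP in the gas phase. In electronic energy in the gas phase, the change from B3LYP-D3(BJ)/def2-SVP to PBE0-D3(BJ)/def2-TZVP//B3LYP-D3(BJ)/def2-SVP moves the barrier, counted from the reactant at its lowest located minimum, by 0.9 kcal/mol, which counts as about the same.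

One level remains, with its own functional and its own basis set. I take a barrier in electronic energy above the reactant at its lowest located minimum at ωB97X-D/6-311+G(d,p)//B3LYP-D3(BJ)/def2-SVP in the gas phase that comes to 34.7 kcal/mol. With it goes a reaction energy of 1.3 kcal/mol in electronic energy between the separate, relaxed molecules of the two sides at ωB97X-D/6-311+G(d,p)//B3LYP-D3(BJ)/def2-SVP in the gas phase. In electronic energy in the gas phase, the change from B3LYP-D3(BJ)/def2-SVP to ωB97X-D/6-311+G(d,p)//B3LYP-D3(BJ)/def2-SVP raises the barrier, counted from the reactant at its lowest located minimum, by 4.3 kcal/mol.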